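`CO[C:7]1=[CH:9][C@H:5](c2ccccc2)[S:8](=O)(=O)[CH2:1]1>>CO[C:7](/[CH:9]=[CH:5]/c1ccccc1)=[CH2:1].O=[S:8]=O`

`COC(=O)O[C:7]1=[CH:9][C@H:5](c2ccccc2)[S:8](=O)(=O)[CH2:1]1>>COC(=O)O[C:7](/[CH:9]=[CH:5]/c1ccccc1)=[CH2:1].O=[S:8]=O`

The two reactions drawn here belong to one class: read from left to right, each is a cheletropic loss of sulfur dioxide from a 3-sulfolene to a diene.

One change separates the two structures: the methoxy member has a methoxy group on C7, and the methoxycarbonyloxy member has a methoxycarbonyloxy group in that place. Everything else in the drawings is identical. Each reactant is a five-membered ring of four carbons and one sulfur. Going round it: S8 carries two oxo oxygens and is bonded to C1 and C5. C1 is a methylene carbon. C5 is a stereocentre with a phenyl group and one hydrogen. C7 and C9 share the ring's double bond, and C9 has one hydrogen.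

The bond changes are the same in both members. C5-S8 breaks and C1-S8 breaks, so the sulfur leaves the ring with its two oxygens. C5-C9 rises to a double bond, C7-C1 rises to a double bond, and C9-C7 drops to a single bond.

Now the position of the changed group. It is attached through an oxygen to C7, which stands on neither breaking bond. C7 is bonded to C1, an atom that loses its bond to S8, and C7 is also on both C7-C1 and C9-C7. C5 is reached from C7 through C9. The carbonyl carbon and the outer methoxy end of the methoxycarbonyloxy group lie beyond that oxygen, and their bonds stay as drawn.

Each member gives sulfur dioxide and an open-chain diene. In the diene, C1 is a terminal methylene on C7, C7 keeps its group, and C5 keeps its phenyl group across a trans C5-C9 double bond.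

Each structure is the one optimised at B3LYP-D3(BJ)/def2-SVP, whatever the level of its energy; the zero of both barriers is the reactant at its lowest located minimum; electronic energy and the gas phase hold for every barrier here; no lower barrier is named where the two lie within 1.0 kcal/mol.

The methoxy member comes to a barrier of 15.8 kcal/mol at B3LYP/def2-SVP, the methoxycarbonyloxy member to one of 14.0 kcal/mol: the methoxycarbonyloxy member has the lower one, by 1.8 kcal/mol.

For the methoxy member the barrier at B3LYP-D3(BJ)/def2-SVP is 17.0 kcal/mol, for the methoxycarbonyloxy member it is 15.5 kcal/mol; the gap is 1.5 kcal/mol, and the lower barrier is the methoxycarbonyloxy member's.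

From B3LYP/def2-SVP to B3LYP-D3(BJ)/def2-SVP the methoxy member's barrier moves by +1.2 kcal/mol and the methoxycarbonyloxy member's by +1.5 kcal/mol: the gap (the methoxycarbonyloxy member's barrier less the methoxy member's) goes from -1.8 kcal/mol to -1.5 kcal/mol and so moves by 0.3 kcal/mol.

Across 397 counted pairs of 293 reactions in this class, the median size of a barrier's move is 0.7 kcal/mol, that of a gap's move 0.5 kcal/mol; 1.1 kcal/mol or less holds for eight of ten gaps; of the 246 pairs whose gap is called at B3LYP/def2-SVP, the order is kept at B3LYP-D3(BJ)/def2-SVP by 192, turned round by none and too close to call for 54; the count holds this pair too.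

For a further pair of this class, the gap at B3LYP-D3(BJ)/def2-SVP is estimated as the gap at B3LYP/def2-SVP, plus or minus 1.1 kcal/mol in eight cases of ten; against a gap's 0.5 kcal/mol, a barrier's own median move is 0.7 kcal/mol: more, but not twice as much; these numbers are on the change of level alone, not on how true either level is.

The gap of this pair moves by 0.3 kcal/mol, which lies within the 1.1 kcal/mol of eight in ten; the order of the two holds, with the methoxycarbonyloxy member the lower at B3LYP/def2-SVP as at B3LYP-D3(BJ)/def2-SVP.

How often such an estimate holds was counted on some computed cases of the class; for further cases it may hold less often.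

On the same geometries the more reliable ωB97M-V/def2-TZVP gives barriers of 29.9 kcal/mol for the methoxy member and 29.2 kcal/mol for the methoxycarbonyloxy member.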